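Start with the groups that sit on and next to the reacting atoms in this step: `C[CH:4]([CH3:2])[C:6](N)(N)[O:3]N>>C[C@@H:4]([O:3]N)[C:6](N)(N)[CH3:2]`. The steps classed with this one are steps that start from one molecule, taken from two public data sets and computed anew; they share one pattern of bonds with it: a carbon-carbon bond forms, a carbon-oxygen bond forms, a carbon-carbon bond breaks and a carbon-oxygen bond breaks. In the steps of one class the same bonds change and the same ones share an atom; the members have at most 10 non-hydrogen atoms.

What do you see on C6? Two amino groups, the oxygen O3 and the neighbouring carbon C4, and no hydrogen at all. And what about O3? It links C6 to a nitrogen, so you are looking at an aminooxy group on that carbon. Now turn to C4, right next door: it holds one hydrogen, the methyl carbon C2 and a second methyl group that carries no label. The reactant is one open-chain molecule, then: an isopropyl group joined to a carbon with two amino groups and an aminooxy group.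

Which bonds change? Two break, C4-C2 and C6-O3. Two form, C6-C2 and C4-O3. How many atoms take part in the ring at the saddle point? Four: C2, C4, C6 and O3 form a ring of four atoms. In the product, C6 bears C2 as a methyl group, and C4 bears O3 with its amino group. You now find four different groups on C4, and the product is drawn as one definite stereoisomer at that carbon.

Both barriers are electronic energies in the gas phase, counted from the minimum at the reactant end of the path, on geometries from B3LYP-D3(BJ)/def2-SVP. -0.3 kcal/mol: by so much this step's barrier moves from M06-2X/def2-TZVP, 90.0 kcal/mol, to ωB97M-V/def2-TZVP, 89.7 kcal/mol. The 95 steps of its class computed alike show -1.0 kcal/mol in the median for that change, eight of ten between -2.8 kcal/mol and -0.1 kcal/mol: this step lies inside that span. The class's median move, -1.0 kcal/mol, is smaller than the allowance, so it is the allowance that counts; for a next step of this class computed alike, add the class's median to its barrier at M06-2X/def2-TZVP and allow 1.8 kcal/mol either way for the barrier at ωB97M-V/def2-TZVP: of the steps counted, eight of ten or more bear that out. This step's own two misses: 0.3 kcal/mol with nothing added, 0.7 kcal/mol with the median added (89.0 kcal/mol against 89.7 kcal/mol); the second is within the allowance; for this one step adding the median widens the miss. The 95 steps counted include this step.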